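Looking at `CC(C)Cc1cc[n:6][c:5]([N:4]=[N+:7]=[N-:2])c1>>CC(C)Cc1cc[n:6]2[c:5](c1)[n:4][n:7][n:2]2`, the forecaster thought of the lone pair on N6 adding to the terminal azide nitrogen N2.

As drawn, from left to right, this step is an azide-tetrazole ring closure.

The drawn structures set the frame. The azide chain N4, N7, N2 hangs on C5, and C5 is bonded directly to the ring nitrogen N6, so a bond between the chain end and N6 closes a ring. The product has a five-membered ring fused to the six-membered pyridine ring. One bond forms, N6-N2, and none is drawn as breaking. The isobutyl group stands on a ring carbon that is bonded to neither N6 nor C5.

The forecaster judged that the isobutyl group should change very little. The forecaster reasoned that the azide must lie in the ring plane with N2 turned toward N6. It mistakenly expected the lowest reactant conformer to have the azide pointing the other way, whereas such azidopyridines normally prefer it turned toward the ring nitrogen. On the forecaster's premise, a small rotational penalty should then add to the electronic barrier. The forecaster argued that the open azide and the fused tetrazole should be close in energy. It reasoned that a closure of that kind should have its transition state roughly midway along the coordinate. The forecaster pictured the azide as already bent toward the ring at that point, and it expected the forming bond to have a length between its open and closed values. The forecaster concluded with a figure for the barrier, a figure for that bond length and a central transition state.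

The calculated path can now be taken in the same sequence, energy coming ahead of geometry. Energies are given in electronic energy at ωB97M-V/def2-TZVP//B3LYP-D3(BJ)/def2-SVP in the gas phase, unless something else is named, and a barrier is counted from the reactant at its lowest located minimum. For this step the calculation finds a barrier in electronic energy above the reactant at its lowest located minimum at ωB97M-V/def2-TZVP//B3LYP-D3(BJ)/def2-SVP in the gas phase that comes to 19.8 kcal/mol. The blind forecast of 22.0 kcal/mol for the barrier in electronic energy above the reactant at its lowest located minimum at ωB97M-V/def2-TZVP//B3LYP-D3(BJ)/def2-SVP in the gas phase was 2.2 kcal/mol too high. The overall balance of the step is a reaction energy in electronic energy between the separate, relaxed molecules of the two sides at ωB97M-V/def2-TZVP//B3LYP-D3(BJ)/def2-SVP in the gas phase that comes to -4.7 kcal/mol. At this level the tetrazole lies further below the open azide than the forecast of close energies suggested.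

The geometry comes next, and with it the new ring bond itself. The optimised structures have N6-N2 measuring 1.35 Å at the product end of the path and N6-N2 measuring 1.99 Å at the transition state. The forecast of 1.95 Å for N6-N2 was 0.04 Å too short, which counts as a hit.

What remains is the electronic state of the reacting atoms and bonds at the saddle point. The charges are IAO charges and the bond orders are of Wiberg's kind, in the IAO basis, at B3LYP-D3(BJ)/def2-SVP. At N6 the path goes from N6 with a charge of -0.32 e at the reactant end of the path to N6 with a charge of -0.19 e at the transition state. At N2 the same comparison gives N2 with a charge of -0.14 e at the reactant end of the path and N2 with a charge of -0.07 e at the transition state. Three of the bonds in the forming ring show an N6-N2 bond order of 0.44, a C5-N4 bond order of 1.18 and an N7-N2 bond order of 2.09. Along the path the bonds change in one stage. N6-N2 stands at 36% of its change in bond order at the transition state. The blind forecast that the transition state would be central does not hold: the saddle point is early.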